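Let us put the step on the board: `CNC(=O)c1cn([C@H]2[C@H](O)[C@@H](CO)O[C@H](SC)[C@H]2[OH:6])nn1.Cn1cc[n+:8]([C:7](C)=O)c1.CC(=O)[O-:5]>>CNC(=O)c1cn([C@H]2[C@H](O)[C@@H](CO)O[C@H](SC)[C@H]2[O:6][C:7](C)=O)nn1.CC(=O)[OH:5].Cn1cc[n:8]c1`. O6-C7 forms and H6-O5 forms, while C7-N8 breaks and O6-H6 breaks.

Let us take the three molecules one at a time. The substrate is built on a six-membered ring with one oxygen in it. O6 is a hydroxyl oxygen on that ring. The carbon carrying O6 has two carbon neighbours in the ring: one bears a methylthio group, and the other bears a nitrogen of a five-membered ring with three nitrogens. That second ring carries the methylamide group. Two other hydroxyl groups stand on the substrate, one on the ring and one in a hydroxymethyl group.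

The acetyl methylimidazolium has a five-membered ring with two nitrogens, and a methyl group stands on one of them. C7 is the carbonyl carbon of the acetyl group, with a methyl group and a doubly bonded oxygen beside N8. As drawn, N8 bears the formal positive charge. The acetate brings O5, which bears the formal negative charge as drawn.

On the right of the arrow, O6 carries the acetyl group, the acetate has become acetic acid, and N8 is a neutral ring nitrogen of methylimidazole. The step is an acyl transfer from an acyl imidazolium ion to an alcohol, with a carboxylate taking the proton.

Now the questions. At the saddle point, is C7 bound to O6, to N8, or to both? Where does H6 stand between O6 and O5? Which of these bonds has changed furthest?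

We set the pictures side by side. In the reactant we have O6-H6 of length 1.00 Å at the start of the path, and beside it C7-N8 measuring 1.46 Å at the reactant end of the path. The saddle point shows O6-C7 measuring 1.76 Å and H6-O5 at 1.03 Å and C7-N8 at 1.54 Å and O6-H6 at 1.57 Å. In the product we read O6-C7 measuring 1.37 Å at the end of the path and H6-O5 measuring 0.98 Å at the product end of the path.

Lengths are one measure. How much bonding do they carry? Bond orders are Wiberg values, computed with GFN2-xTB. Around O6, the calculation finds a bond order of 0.50 for O6-C7 at the saddle and a bond order of 0.12 for O6-H6. Around O5 and N8 we find a bond order of 0.72 for H6-O5 and a bond order of 0.78 for C7-N8.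

That leaves the energy. How large is the barrier, and where does the step finish? For the energies, gas-phase electronic energy is meant, counted from the path's first minimum; at the reactant end the molecules lie together as one complex. Both energies and geometries stem from OrbMol v2, a neural network potential. The potential aims to copy ωB97M-V/def2-TZVPD. A small network taught on similar steps at the potential's target DFT level corrected the electronic energies. The calculation returns a 12.8 kcal/mol barrier for this step. For the step as a whole, we have a -17.4 kcal/mol reaction energy, between the minima at either end, with the products still together as one complex. A single arrangement and conformer of the partners was followed, and a lower one may exist. Electronic energies contain no zero-point energy, and a hydrogen moves in this step. Not drawn is a hydrogen bond at the start and at the transition state, from a hydrogen on nitrogen of the substrate that stays on its atom to O5. The path ends with the imidazole off the carbon, and a shallow adduct in between cannot be ruled out at the reference level.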